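`FC(F)(F)[C:10]1=[C:8](c2ccco2)[C:4](=[O:3])[C:6](=[O:7])[O:1]1`

A: Start with the five-membered ring as drawn. The trifluoromethyl group sits on C10 and the furyl group on C8. C4 and C6 each bear a carbonyl oxygen, O3 and O7, and O1 closes the ring between C6 and C10.

B: Write the step out.

A: As drawn: `FC(F)(F)[C:10]1=[C:8](c2ccco2)[C:4](=[O:3])[C:6](=[O:7])[O:1]1>>[O+:7]#[C-:6].FC(F)(F)[C:10](=[O:1])[C:8](c1ccco1)=[C:4]=[O:3]`

The step drawn here, read from left to right, is a loss of carbon monoxide from a furan-2,3-dione to an alpha-oxoketene.

B: What has to happen to the bonds?

A: Two bonds break, O1-C6 and C6-C4, so C6 leaves with O7 as carbon monoxide. C8-C10 drops to a single bond, while C4-C8 and O1-C10 each rise to a double bond and C6-O7 rises to a triple bond.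

B: From the structures alone, what would one expect?

A: The forecaster reasoned that O1-C6 should stretch first. It expected the electron pair on O1 to collapse toward C10 and pull the alkene electrons onto C4. C6-C4 should then let go, once C6 would have acylium-like character. The forecaster pictured a concerted path through one transition state, running in a single stage. It reasoned that the ketene and carbonyl bonds would be only partly formed when the second bond ruptured, and it judged the transition state to be central.

B: And the barrier?

A: The forecaster argued that the barrier should reflect two strong bonds breaking with only partial compensation at the transition state. The forecaster thought the trifluoromethyl group should make O1 a poorer donor and raise the barrier somewhat, while the furyl group should partly offset this.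

B: Then follow the path. Which bonds do we look at?

A: The two ring bonds to C6. The level is B3LYP-D3(BJ)/def2-SVP in the gas phase and the energies are given in electronic energy, unless something else is named; a barrier is counted from the minimum at the reactant end of the path. Bond orders are Wiberg bond orders in the IAO basis. On O1-C6 and C6-C4, at 2% of the stretch of the path in which the bonds change the electronic energy at B3LYP-D3(BJ)/def2-SVP in the gas phase is 8.5 kcal/mol above the minimum at the reactant end of the path, with O1-C6 at 1.48 Å (bond order 0.87), C6-C4 at 1.59 Å (0.85).

B: How high is the climb?

A: The calculation gives a barrier in electronic energy above the minimum at the reactant end of the path at B3LYP-D3(BJ)/def2-SVP in the gas phase that comes to 30.9 kcal/mol. Beside it stands a barrier in electronic energy above the minimum at the reactant end of the path at ωB97M-V/def2-TZVP//B3LYP-D3(BJ)/def2-SVP in the gas phase that comes to 28.3 kcal/mol. On the height, the blind forecast of 31.0 kcal/mol for the barrier in electronic energy above the minimum at the reactant end of the path at B3LYP-D3(BJ)/def2-SVP in the gas phase lies 0.1 kcal/mol over the calculated value and counts as a hit.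

B: Where does the transition state lie?

A: The transition state lies at 50% of the stretch of the path in which the bonds change. Back to O1-C6 and C6-C4: at 50% of the stretch of the path in which the bonds change the electronic energy at B3LYP-D3(BJ)/def2-SVP in the gas phase is 30.9 kcal/mol above the minimum at the reactant end of the path, with O1-C6 at 2.12 Å (bond order 0.21), C6-C4 at 2.05 Å (0.38). At 50% of that stretch the path is not yet at its end: the energy there lies 11.0 kcal/mol above the minimum at the product end of the path. Then comes a 19.9 kcal/mol reaction energy in electronic energy between the minima at the two ends of the path at B3LYP-D3(BJ)/def2-SVP in the gas phase.

B: Do the two bonds change together or one after the other?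

A: O1-C6 reaches half of its change at 23% of the stretch of the path in which the bonds change, and C6-C4 reaches half of its change at 45% of that stretch. O1-C6 is further along than C6-C4 at the transition state. As to the sequence, the blind forecast that O1-C6 would change before C6-C4 along the path holds: along the path O1-C6 changes before C6-C4.

B: What is the shape of the path, and where does the saddle point stand by the bond changes?

A: The forecast that the path would run in one stage holds: the path has a single stage. The forecast that the transition state would be central does not hold: judged by how far the bond changes have come, the transition state is late. On the same geometries the more reliable ωB97M-V/def2-TZVP gives this step a reaction energy of +11.0 kcal/mol.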